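`C[C@H:8]1[C:1](=O)[CH:2]=[C:3]1c1ccccc1>>C/[CH:8]=[C:3](/c1ccccc1)[CH:2]=[C:1]=O`

`C[C@@H:8]1[C:1](=O)[CH:2]=[C:3]1c1c(F)c(F)c(F)c(F)c1F>>C/[CH:8]=[C:3](/c1c(F)c(F)c(F)c(F)c1F)[CH:2]=[C:1]=O`

Read from left to right, both reactions drawn here are of one class: each is an electrocyclic ring opening of a cyclobutenone to a vinylketene.

Both reactions start from the same skeleton and make the same change in it. Each reactant holds a four-membered carbon ring with a ketone group and one ring double bond. Within that ring, C1 carries the oxygen, C2 carries a hydrogen and is joined to C3 by the double bond, and C8 links C3 to C1 and carries a methyl group and a hydrogen.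

In the phenyl member and in the pentafluorophenyl member alike, C1-C8 breaks, and the ring opens there. In the same step, C1-C2 rises to a double bond, C3-C8 rises to a double bond, and C2-C3 drops to a single bond.

The one group that changes is the aryl ring on C3. The phenyl member has a phenyl group there; the pentafluorophenyl member has a pentafluorophenyl group, with a fluorine on each of the five ring carbons other than the one attached to C3. This group sits directly on a reacting atom: C2-C3 and C3-C8 each end on C3, and C3 stands next to C8, one end of the breaking bond.

Each product is an open chain. C8, with its methyl group, is double-bonded to C3; C3 holds its aryl group and is singly bonded to C2; C2 is double-bonded to C1, and C1 holds the oxygen by a double bond.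

Both levels are asked on one set of geometries, optimised at B3LYP-D3(BJ)/def2-SVP; either member's barrier starts from the reactant at its lowest located minimum; all barriers here are electronic energies in the gas phase; gaps of 1.0 kcal/mol or less are left uncalled.

The barriers at B3LYP/def2-SVP are 29.0 kcal/mol for the phenyl member and 31.3 kcal/mol for the pentafluorophenyl member: the two lie 2.3 kcal/mol apart, and the phenyl member has the lower barrier.

At B3LYP-D3(BJ)/def2-SVP one finds a barrier of 28.5 kcal/mol for the phenyl member and of 30.7 kcal/mol for the pentafluorophenyl member; between the two lies a gap of 2.2 kcal/mol, the phenyl member being the lower.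

Between B3LYP/def2-SVP and B3LYP-D3(BJ)/def2-SVP the two barriers move by -0.5 kcal/mol (the phenyl member) and -0.6 kcal/mol (the pentafluorophenyl member); the pentafluorophenyl member's barrier less the phenyl member's makes a gap of +2.3 kcal/mol before the change and of +2.2 kcal/mol after, a move of 0.1 kcal/mol.

Across 350 counted pairs of 307 reactions in this class, 0.6 kcal/mol is the median size of a barrier's move and 0.3 kcal/mol that of a gap's; eight of ten gaps move by 0.7 kcal/mol or less; counted over the 221 pairs whose gap is called at B3LYP/def2-SVP: the same order at B3LYP-D3(BJ)/def2-SVP in 211, the other order in none, too close to call in 10; this pair is one of those counted.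

As for a further pair of this class, the estimate of the gap at B3LYP-D3(BJ)/def2-SVP is the gap at B3LYP/def2-SVP, to within 0.7 kcal/mol in eight cases of ten; a single barrier is another matter: its median move, 0.6 kcal/mol, is at least twice the gap's, 0.3 kcal/mol; none of these numbers says how accurate either level is.

With 0.1 kcal/mol, the move of this pair's gap lies within the 0.7 kcal/mol that eight of ten keep; the order of the two holds, with the phenyl member the lower at B3LYP/def2-SVP as at B3LYP-D3(BJ)/def2-SVP.

How often such an estimate holds was counted on some computed cases of the class; for further cases it may hold less often.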